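A: Take the groups in `C[C@@:8](C=O)([CH3:3])[N+:1](C)(C)[O-:5]>>C[C:8](C=O)=[CH2:3].C[N:1](C)[OH:5]`: C8 is a quaternary carbon bearing two methyl groups, one of which is C3, along with a formyl group and the nitrogen N1. N1 in turn carries two further methyl groups and the oxygen O5.

B: Where do the formal charges sit?

A: N1 bears the positive one and O5, its direct neighbour, the negative one. Nothing else in `CC(C)(C=O)[N+](C)(C)[O-]` is charged.

B: C8 has two methyl groups. Which one reacts?

A: The labels single out C3. Read the right-hand side: `C[N:1](C)[OH:5]` has a hydrogen on O5, and that hydrogen is H3, drawn on C3 in the reactant. So H3-O5 forms and H3-C3 breaks.

B: What becomes of C8?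

A: C8-N1 breaks, and N1 leaves with its two methyl groups and O5. C3-C8 rises to a double bond, which gives `[CH2:3]=[C:8](C)C=O`. C8 keeps its other methyl group and the formyl group, while C3 ends up as a methylene end.

B: Does the formyl group take part?

A: Its carbon stays bonded to C8, and its carbon-oxygen double bond is drawn unchanged on both sides. In the product it stands right next to the C3-C8 double bond.

B: So the atoms O5, N1, C8 and C3 form a chain, and H3 passes from one end of that chain to the other?

A: Yes. Two bonds break, H3-C3 and C8-N1, and one forms, H3-O5. The transition state connecting these structures has the formyl group's carbonyl s-trans to the forming C3-C8 double bond.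

B: How high is the barrier to this step?

A: Energies are electronic, at B3LYP-D3(BJ)/def2-SVP; the barrier is counted from the minimum at the reactant end of the path; each number in a solvent rests on single points at the gas-phase geometries and is set against the gas phase; 0.5 kcal/mol or less counts as about the same. The calculation finds a barrier of 9.2 kcal/mol in the gas phase.

B: In the conductor-like model acetonitrile raises the barrier by 3.4 kcal/mol and toluene raises it by 1.8 kcal/mol.

A: In SMD acetonitrile raises the barrier by 2.5 kcal/mol and toluene raises it by 0.7 kcal/mol.

B: The two continuum models part most for toluene: SMD gives a barrier 1.1 kcal/mol lower than the conductor-like model.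

A: The charges are IAO charges.

B: The named atoms are H3, the methyl carbon C3, the quaternary carbon C8, the nitrogen N1 and the oxygen O5, where H3-O5 forms, H3-C3 and C8-N1 break, and C3-C8 rises to a double bond.

A: Signs aside, the named atoms bear 0.36 e less charge at the transition state than at the reactant end of the path. In every 100 steps computed alike whose named atoms bear over 0.10 e less charge, signs aside, at the transition state, acetonitrile in the conductor-like model lowers the barrier in 31, raises it in 34 and leaves it about the same in 35: this step belongs to the 34 with the higher barrier; in SMD acetonitrile raises this step's barrier. With the geometries unchanged, a better level, ωB97M-V/def2-TZVP, gives this step a gas-phase barrier of 21.3 kcal/mol.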